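On the board we have two molecules, propene and a tertiary formamide whose nitrogen carries a methyl and an ethyl group: `C[CH:1]=[CH2:7].C[N:9]([CH:3]=O)[CH2:2]C>>C/[N:9]=[CH:2]\C.C[CH:1]([CH:3]=O)[CH3:7]`. As drawn, the formyl group and one hydrogen of the ethyl group's methylene end up on the alkene carbons, and an imine is left. C7-H2 and C1-C3 form, H2-C2 and C3-N9 break, and the reacting atoms make a ring of six atoms at the transition state. In the calculation each end of the path is one complex in which the molecules lie side by side.

In the order reactant end of the path, transition state, product end, the bonds that change have these Wiberg orders (IAO basis, at B3LYP-D3(BJ)/def2-SVP): C7-H2 0.00, 0.74, 0.95; C1-C3 0.00, 0.37, 0.98; H2-C2 0.93, 0.20, 0.00; C3-N9 1.25, 0.97, 0.03; C2-N9 0.99, 1.39, 1.94; C1-C7 1.96, 1.21, 1.01.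

H2-C2 is the bond from the ethyl group's methylene carbon to the hydrogen that leaves it, and C3-N9 is the amide bond between the formyl carbon and nitrogen. For these two we read that at the transition state H2-C2, which breaks, has gone through 79% of its change in bond order, the most among the bonds that form or break, and C3-N9, which breaks, through 23%, the least. In the mode that belongs to the single imaginary frequency of 491i cm-1 at the transition state, H2-C2 has the largest share of the stretching of the four forming and breaking bonds: 61%.

The IAO charges on the named atoms, at B3LYP-D3(BJ)/def2-SVP, in e, again at the reactant end of the path, the transition state and the product end: H2 0.13, 0.11, 0.14; C2 -0.12, -0.05, 0.04; N9 -0.16, -0.06, -0.26; C3 0.29, 0.24, 0.28; C1 -0.10, -0.16, -0.12; C7 -0.32, -0.35, -0.38.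

N9 is the amide nitrogen, with the formyl carbon C3 on one side, the methylene carbon C2 on the other, and its methyl group untouched throughout. Here of the three places it is at the transition state that N9 is most positive: by 0.10 e against the reactant end of the path, by 0.20 e against the product end. Summed without regard to sign, the charge on the named atoms is smaller at the transition state than at either end of the path.

The Wiberg orders of an atom's own changing bonds, summed at the reactant end of the path, then at the transition state, then at the product end: N9 (C3-N9 and C2-N9): 2.24, 2.36, 1.97, with its highest value at the transition state. Of every 100 labelled nitrogen and oxygen atoms, in the steps computed for this set as this one was, that have two or more changing bonds and are more positive at the transition state than at either end of the path, the sum of these bonds' orders is highest at the transition state, by 0.10 or more against both ends, in 97, neither highest nor lowest by that much in 2, and lowest in 1; N9 is one of the 97 with the highest sum at the transition state.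

For the passage of the formyl group and H2 onto propene, the calculation gives a barrier in electronic energy above the separated molecules at ωB97M-V/def2-TZVP//B3LYP-D3(BJ)/def2-SVP in the gas phase that comes to 54.5 kcal/mol.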